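On the board we have two molecules. In `Fc1cccc([CH:9]=[CH2:7])c1`, C9 carries the benzene ring, which has its fluorine meta to the vinyl group, and C7 is a methylene end; C7 and C9 share the double bond. In `FC(F)(F)[C:2](=[O:1])[O:3][OH:5]`, O5 carries H5 and is joined to O3, O3 sits on the carbonyl carbon C2, and C2 also bears O1 and the trifluoromethyl group. We write the whole change out as `Fc1cccc([CH:9]=[CH2:7])c1.FC(F)(F)[C:2](=[O:1])[O:3][OH:5]>>Fc1cccc([C@@H:9]2[CH2:7][O:5]2)c1.FC(F)(F)[C:2]([OH:1])=[O:3]`.

As drawn, from left to right, this step is an epoxidation of an alkene by a peracid (the Prilezhaev reaction).

Reading both sides, we see that C7-O5 and C9-O5 form and C7-C9 drops to a single bond, so O5 ends up bridging C7 and C9 in a ring. H5-O1 forms while O5-H5 and O5-O3 break, so H5 passes from O5 to O1. C2 ends up carrying O1 with the former H5 on it, and O3 as its carbonyl oxygen.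

What would one expect from these drawings alone? The forecaster reasoned that the trifluoromethyl group would weaken O5-O3. It expected oxygen transfer to be facile with such a peracid and a conjugated alkene. The forecaster reasoned that cleavage of O5-O3 would drive the attack. H5 should stay largely on O5 at the transition state and complete its move to O1 only as the ring closes. O5-O3 should therefore change before H5-O1. The forecaster judged that long forming carbon-oxygen bonds in an exothermic reaction would mean an early transition state. It expected the hydrogen transfer and the second carbon-oxygen bond to finish beyond the saddle, on a path of two stages.

Now we walk the path and let the calculation speak. Unless something else is named, barriers are counted from the complex of the two partners and given in electronic energy, in the gas phase, at B3LYP-D3(BJ)/def2-SVP. By bond order is meant the Wiberg bond order in the IAO basis, by charge the IAO charge.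

Let us put our finger on O5-O3 and C7-O5: the point at 24% of the stretch of the path in which the bonds change has an electronic energy at B3LYP-D3(BJ)/def2-SVP in the gas phase of 17.0 kcal/mol above the complex of the two partners, with 2.03 Å for C7-O5 (bond order 0.29), 2.41 Å for C9-O5 (0.14), 1.78 Å for H5-O1 (0.10), 0.99 Å for O5-H5 (0.76), 1.75 Å for O5-O3 (0.59).

Where does the transition state lie? The transition state is reached at 28% of the stretch of the path in which the bonds change. The blind forecast that the transition state would be early holds: at the transition state the several forming and breaking bonds stand, on average, at 23% of their change in bond order; under 40% counts as early and over 60% as late, so it is early; the per cent of the stretch measures something else, the place on the way.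

How high is that saddle? With the geometry kept, the climb comes out as a barrier of 25.8 kcal/mol above the complex of the two partners, in electronic energy at ωB97M-V/def2-TZVP//B3LYP-D3(BJ)/def2-SVP in the gas phase. The path's own profile has a barrier of 17.2 kcal/mol above the complex of the two partners, in electronic energy at B3LYP-D3(BJ)/def2-SVP in the gas phase. The blind forecast of 13.0 kcal/mol for the barrier in electronic energy above the complex of the two partners at B3LYP-D3(BJ)/def2-SVP in the gas phase came out 4.2 kcal/mol too low.

Do the bonds change together or one after the other? The blind forecast that O5-O3 would change before H5-O1 along the path holds: along the path H5-O1 lags behind O5-O3. O5-O3 reaches half of its change at 31% of the stretch of the path in which the bonds change, and H5-O1 reaches half of its change at 88% of that stretch. Along the path C7-O5 changes before C9-O5. Along the path H5-O1 and O5-H5 change together.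

And the shape of the path? The blind forecast that the path would run in two stages does not hold: the path runs in one stage.

We move on to the atoms around H5, with H5-O1 and C9-O5 in view: the point at 76% of the stretch of the path in which the bonds change has an electronic energy at B3LYP-D3(BJ)/def2-SVP in the gas phase of 2.1 kcal/mol below the complex of the two partners, with 1.44 Å for C7-O5 (bond order 0.90), 1.98 Å for C9-O5 (0.42), 1.60 Å for H5-O1 (0.21), 1.06 Å for O5-H5 (0.63), 2.28 Å for O5-O3 (0.08).

From the point at 76% of that stretch the energy has 54.0 kcal/mol yet to fall to the minimum at the product end of the path. For the step as a whole we have a reaction energy of -56.1 kcal/mol between the minima at the two ends of the path, in electronic energy at B3LYP-D3(BJ)/def2-SVP in the gas phase.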